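`C[C:2]1(C)[C:1](=O)[CH:8]=[C:4]1c1cccnc1`

C2 carries two methyl groups and no hydrogen, and it is bonded straight to the carbonyl carbon C1. C4, its other neighbour, holds a six-membered ring of five carbons and one nitrogen, with one carbon between the point of attachment and the nitrogen. C8 carries a single hydrogen and is double-bonded to C4. The step as drawn is `C[C:2]1(C)[C:1](=O)[CH:8]=[C:4]1c1cccnc1>>C[C:2](C)=[C:4](c1cccnc1)[CH:8]=[C:1]=O`. Those four carbons make up the four-membered ring of the starting material, `CC1(C)C(=O)C=C1c1cccnc1`, and the right-hand side, `CC(C)=C(C=C=O)c1cccnc1`, has no such ring.

Reading from left to right, the ring opens at one place: C1-C2 breaks. The chain that remains runs C2, C4, C8, C1 and ends at the carbonyl oxygen. Simple bookkeeping along that chain gives the rest. C4-C2 rises to a double bond, which leaves C2 and its two methyl groups at one end of a new alkene. C8-C4 drops to a single bond. C1-C8 rises to a double bond, and C1 now has double bonds on both sides, to C8 and to oxygen: that end of the product is a ketene. Every pair of carbons that gains bond order was bonded already, so nothing new is joined: one bond breaks and three change order. The methyl groups stay on C2, the nitrogen-bearing ring stays on C4, and the hydrogen stays on C8. The whole job is done within one molecule, with no partner and no charged atom drawn on either side.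

How high is the barrier to this opening? Each number in a solvent rests on single points at the gas-phase geometries, in electronic energy at B3LYP-D3(BJ)/def2-SVP, and is set against the gas phase; the barrier is counted from the minimum at the reactant end of the path; up to 0.5 kcal/mol counts as about the same. The calculation finds a barrier of 27.8 kcal/mol in the gas phase for this ring opening. With the conductor-like model, acetonitrile raises the barrier by 2.1 kcal/mol; toluene raises it by 1.2 kcal/mol. With SMD, acetonitrile raises the barrier by 2.4 kcal/mol; toluene raises it by 1.3 kcal/mol. The conductor-like model and SMD lie within 0.5 kcal/mol of each other in the barrier, for each solvent. By charge is meant the IAO charge. The labelled atoms are C1, the carbonyl carbon; C2, with its two methyl groups; C4, with the nitrogen-bearing ring; and C8, with its hydrogen: at them C1-C2 breaks, C1-C8 rises to a double bond, C4-C2 rises to a double bond and C8-C4 drops to a single bond. The labelled atoms bear 0.14 e more charge, whatever its sign, at the transition state than at the reactant end of the path. Of every 100 steps computed alike whose labelled atoms bear over 0.10 e more charge, signs aside, at the transition state, acetonitrile in the conductor-like model lowers the barrier in 64, leaves it about the same in 20 and raises it in 16: this step is one of the 16 with the higher barrier; in SMD acetonitrile raises this step's barrier.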